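Which groups sit on the reacting atoms in `C[C:8](=O)[OH:1].[H]/N=[CH:2]/N>>[H]/N=[C:2](/N)[C:8](C)=O.[OH2:1]`? You find a carboxylic acid on one side and, on the other, an amidine carbon that carries a hydrogen. In this step a carbon-carbon bond forms, a hydrogen-oxygen bond forms, a carbon-hydrogen bond breaks and a carbon-oxygen bond breaks; the steps of its class, steps that start from two molecules, taken from a public data set and computed anew, all share this pattern of bonds between the same elements. Membership goes by the changing bonds and by which of them share an atom, not by what else the molecules bear; the largest member has 10 non-hydrogen atoms.

What is the first molecule? It is acetic acid: C8 is its carboxyl carbon, and C8 bears a methyl group, a doubly bonded oxygen and the hydroxyl oxygen O1. And the second? It is formamidine: C2 bears the hydrogen H2, an amino nitrogen and a doubly bonded nitrogen that carries one hydrogen of its own. Which bonds change, and between which atoms? C8-O1 breaks in the acid, and C2-H2 breaks in formamidine. C8-C2 is the new bond that joins the two molecules, and O1-H2 is the new bond on the oxygen. At the saddle point the reacting atoms C8, C2, H2 and O1 form a ring of four atoms. What is new in the products? C2 now bears the acetyl group where H2 stood, and O1 with the former H2 on it is water.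

The geometries come from B3LYP-D3(BJ)/def2-SVP; the barriers, electronic energies in the gas phase, count from the separated molecules. 68.6 kcal/mol at B3LYP-D3(BJ)/def2-SVP, 74.7 kcal/mol at ωB97M-V/def2-TZVP: this step's barrier moves by +6.1 kcal/mol between the two. Of its class 72 steps are computed alike: for them that move has a median of +6.3 kcal/mol, and eight of ten lie between +4.5 kcal/mol and +8.4 kcal/mol: this step lies inside that span. For a next step computed alike expect the barrier at ωB97M-V/def2-TZVP within 2.1 kcal/mol of its barrier at B3LYP-D3(BJ)/def2-SVP plus the class's median: the sum lay that near in eight of ten or more of the steps counted. With nothing added this step's barriers at B3LYP-D3(BJ)/def2-SVP and at ωB97M-V/def2-TZVP lie 6.1 kcal/mol apart; the sum with the median, 74.9 kcal/mol, is 0.2 kcal/mol off, within the allowance. The 72 steps counted include this step.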